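Look at the reaction as drawn, `CC(C)(OC(F)(F)F)[C:9]#[CH:1].C[S:6][OH:5]>>CC(C)(OC(F)(F)F)[C:9](=[CH2:1])[S@@:6](C)=[O:5]`: C1-H5 and C9-S6 have to form, and O5-H5 has to break. C1-C9 is drawn triple on the left and double on the right, and O5-S6 goes from single to double. Where do the atoms go? H5 leaves O5 for C1, the terminal carbon of the alkyne, and S6 attaches to C9, the carbon next to the one bearing two methyl groups and the trifluoromethoxy oxygen.

The step drawn here, read from left to right, is a syn addition of a sulfenic acid to an alkyne over five centres, giving the vinyl sulfoxide.

Two questions stand open. How high is the climb to the saddle point of this step? And when somebody quotes "the barrier", which of several correct numbers do they mean? You need a convention to begin with: the level is ωB97M-V/def2-TZVP//B3LYP-D3(BJ)/def2-SVP in the gas phase, the energies are given in electronic energy and a barrier is counted from the separated molecules, unless something else is named. On that footing, the calculation arrives at a barrier of 8.7 kcal/mol at ωB97M-V/def2-TZVP//B3LYP-D3(BJ)/def2-SVP in the gas phase, in electronic energy, above the separated molecules.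

Now go through the kinds of energy, one at a time. Zero-point energy is the vibrational energy that a molecule keeps even in its lowest state. With that term included, the step shows a barrier of 8.0 kcal/mol at ωB97M-V/def2-TZVP//B3LYP-D3(BJ)/def2-SVP in the gas phase, in electronic energy with zero-point energy, above the separated molecules. Take the next term, enthalpy, and you have a barrier of 7.1 kcal/mol at ωB97M-V/def2-TZVP//B3LYP-D3(BJ)/def2-SVP in the gas phase, in enthalpy, above the separated molecules.

What happens in free energy? The step now shows a barrier of 21.4 kcal/mol at ωB97M-V/def2-TZVP//B3LYP-D3(BJ)/def2-SVP in the gas phase, in free energy (harmonic, 1 atm), above the separated molecules. Turn to the low modes, and their treatment gives a barrier of 21.8 kcal/mol at ωB97M-V/def2-TZVP//B3LYP-D3(BJ)/def2-SVP in the gas phase, in free energy (low modes after Grimme, 1 atm), above the separated molecules. Next comes the standard state. Changing it, you meet a barrier of 19.5 kcal/mol at ωB97M-V/def2-TZVP//B3LYP-D3(BJ)/def2-SVP in the gas phase, in free energy (harmonic, 1 M), above the separated molecules, and then a barrier of 19.9 kcal/mol at ωB97M-V/def2-TZVP//B3LYP-D3(BJ)/def2-SVP in the gas phase, in free energy (low modes after Grimme, 1 M), above the separated molecules.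

Every barrier so far starts from the separated molecules. Where else can you start? The two partners also form a complex at the reactant end of the path. Start there, and the calculation gives a barrier of 15.1 kcal/mol at ωB97M-V/def2-TZVP//B3LYP-D3(BJ)/def2-SVP in the gas phase, in electronic energy, above the complex of the two partners. For enthalpy, that same minimum yields a barrier of 12.1 kcal/mol at ωB97M-V/def2-TZVP//B3LYP-D3(BJ)/def2-SVP in the gas phase, in enthalpy, above the complex of the two partners. In free energy, it yields a barrier of 16.1 kcal/mol at ωB97M-V/def2-TZVP//B3LYP-D3(BJ)/def2-SVP in the gas phase, in free energy (harmonic, 1 atm), above the complex of the two partners.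

How far apart do the two zeros lie? Counted from the complex of the two partners the barrier in electronic energy at B3LYP-D3(BJ)/def2-SVP in the gas phase is 9.6 kcal/mol higher than counted from the separated molecules. The depth of the complex is no sharp number here: in a double-zeta basis close partners borrow each other's basis functions, and that lowers both the complex and the transition state by a few kcal/mol against the separated molecules.

Where does the step lead, once past the saddle point? The product is the vinyl sulfoxide `C=C([S@@](C)=O)C(C)(C)OC(F)(F)F`. The step has a -26.0 kcal/mol reaction energy at ωB97M-V/def2-TZVP//B3LYP-D3(BJ)/def2-SVP in the gas phase, in electronic energy, between the minima at the two ends of the path. The path shows a -19.8 kcal/mol reaction energy at B3LYP-D3(BJ)/def2-SVP in the gas phase, in electronic energy, between the minima at the two ends of the path.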